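Here is today's step, so look at it closely: `COC(=O)[C:2]([C:7](C1OCCO1)=[CH2:8])=[N+:3]=[N-:6]>>COC(=O)[C:2]1=[C:7](C2OCCO2)[CH2:8][N:6]=[N:3]1`. The forecaster thought that the terminal nitrogen N6 would swing onto the methylene end C8. The step drawn here, read from left to right, is a 1,5-electrocyclisation of a vinyldiazo compound to a 3H-pyrazole. Now read the drawing with me. C2 carries the ester group and the diazo group, C7 carries the dioxolane ring, and C8 is the terminal methylene. C8-N6 is the one new bond, and the product as drawn has a new five-membered ring holding two nitrogens.

What about the ester group on C2? The forecaster reasoned that it would spread out the negative character of the diazo carbon. That should stabilise the reactant and raise the barrier. The forecaster also expected the ester to slow the attack of N6. The terminal methylene C8 should be a good partner for N6, and that should partly offset these costs. The forecaster expected a barrier somewhat above that of a bare vinyl diazo closure. It also expected the new bond to be still long at the transition state. And where should that transition state lie? The forecaster reasoned that gradual bond formation and a conjugated reactant would place it midway between the two ends.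

Now you can turn to the calculation. Barriers are counted from the reactant at its lowest located minimum; unless something else is named they are given in electronic energy, in the gas phase, at ωB97M-V/def2-TZVP//B3LYP-D3(BJ)/def2-SVP. So how high is the climb? The calculation gives a barrier in electronic energy above the reactant at its lowest located minimum at ωB97M-V/def2-TZVP//B3LYP-D3(BJ)/def2-SVP in the gas phase that comes to 32.2 kcal/mol. The blind forecast of 22.0 kcal/mol for the barrier in electronic energy above the reactant at its lowest located minimum at ωB97M-V/def2-TZVP//B3LYP-D3(BJ)/def2-SVP in the gas phase was 10.2 kcal/mol too low.

What about the two ends of the step? Compare the two sides of the arrow and you get a reaction energy in electronic energy between the separate, relaxed molecules of the two sides at ωB97M-V/def2-TZVP//B3LYP-D3(BJ)/def2-SVP in the gas phase that comes to -6.6 kcal/mol. And what lies between them? The path has a single stage.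

Next, look at the new bond. In the closed ring you find C8-N6 measuring 1.46 Å at the product end of the path. The optimised saddle point has C8-N6 measuring 2.12 Å at the transition state. The forecast of 2.15 Å for C8-N6 was 0.03 Å too long, which counts as a hit.

For what comes next, bond orders are Wiberg bond orders in the IAO basis and charges are IAO charges, at B3LYP-D3(BJ)/def2-SVP. Take the charges on the two atoms that meet. On the methylene end you see a charge of -0.31 e on C8 at the reactant end of the path, then a charge of -0.32 e on C8 at the transition state. On the terminal nitrogen you see a charge of -0.07 e on N6 at the reactant end of the path, then a charge of -0.07 e on N6 at the transition state.

How far along is the saddle point, then? C8-N6 has covered 43% of the way to its product bond order. Beside that value, you can read C8-N6 with a bond order of 0.47, C7-C2 with a bond order of 1.36 and C8-C7 with a bond order of 1.42. The remaining bond on your list shows N3-N6 with a bond order of 2.11. The blind forecast that the transition state would be central holds: this is a central transition state.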